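`O=[C:8]=[CH:6]F.O=[N+]([O-])c1cccc([CH:2]=[O:1])c1>>O=[N+]([O-])c1cccc([C@@H:2]2[C@@H:6](F)[C:8](=O)[O:1]2)c1`

`O=[C:8]=[CH:6]Br.O=[N+]([O-])c1cccc([CH:2]=[O:1])c1>>O=[N+]([O-])c1cccc([C@H:2]2[C@H:6](Br)[C:8](=O)[O:1]2)c1`

Read from left to right, both reactions drawn here are of one class: each is a [2+2] cycloaddition of a ketene with a carbonyl compound to a beta-lactone.

Common to both reactions is the aldehyde partner `[O:1]=[CH:2]c1cccc([N+](=O)[O-])c1`, a benzene ring that carries a formyl group and, meta to it, a nitro group; the formyl group supplies the reacting atoms C2 and O1. Also common is the frame of the ketene: C8 is its central carbon, doubly bonded to its own oxygen and to C6, and C6 carries one hydrogen and one further group. The ketene of the fluoro member is `O=C=CF`, and that of the bromo member is `O=C=CBr`.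

The drawn change is identical in the two reactions. Two bonds form, C6-C2 and C8-O1. C6-C8 drops to a single bond, and C2-O1 drops to a single bond.

The one group that is changed is the halogen on C6: fluorine in the fluoro member, bromine in the bromo member. It sits directly on a reacting atom, an atom that gains a bond in each reaction.

The product of the fluoro member is `O=C1O[C@H](c2cccc([N+](=O)[O-])c2)[C@H]1F`, and that of the bromo member is `O=C1O[C@@H](c2cccc([N+](=O)[O-])c2)[C@@H]1Br`. Each is a beta-lactone, a four-membered ring of one oxygen and three carbons. One ring carbon bears the carbonyl oxygen, the next bears the halogen, and the third bears the nitrophenyl group.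

Every barrier below is an electronic energy in the gas phase; the zero of both barriers is the separated molecules; a gap is called only where it is larger than 1.0 kcal/mol; no structure is optimised anew for either level: the geometries are those of B3LYP-D3(BJ)/def2-SVP.

The barriers at B3LYP-D3(BJ)/def2-SVP are 6.3 kcal/mol for the fluoro member and 12.1 kcal/mol for the bromo member; between the two lies a gap of 5.8 kcal/mol, the fluoro member being the lower.

At ωB97M-V/def2-TZVP the calculation gives 11.8 kcal/mol for the fluoro member and 18.7 kcal/mol for the bromo member: the two lie 6.9 kcal/mol apart, and the fluoro member has the lower barrier.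

The barriers move by +5.5 kcal/mol for the fluoro member and by +6.6 kcal/mol for the bromo member between B3LYP-D3(BJ)/def2-SVP and ωB97M-V/def2-TZVP; taken as the bromo member's barrier less the fluoro member's, the gap is +5.8 kcal/mol at B3LYP-D3(BJ)/def2-SVP and +6.9 kcal/mol at ωB97M-V/def2-TZVP, a move of 1.1 kcal/mol.

With 461 pairs of 357 reactions of this class counted, by size, the median move is 4.7 kcal/mol for a barrier and 0.7 kcal/mol for a gap, and eight gaps of ten move by 1.5 kcal/mol or less; of the 338 pairs whose gap is called at B3LYP-D3(BJ)/def2-SVP, the order at ωB97M-V/def2-TZVP is the same in 306, the reverse in 4 and too close to call in 28; this pair is among those counted.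

As for a further pair of this class, carry the gap over from B3LYP-D3(BJ)/def2-SVP to ωB97M-V/def2-TZVP unchanged and allow 1.5 kcal/mol, which covers eight cases of ten; a barrier by itself moves by 4.7 kcal/mol in the median, at least twice as far as a gap (0.7 kcal/mol); these numbers are on the change of level alone, not on how true either level is.

This pair's gap moves by 1.1 kcal/mol, within the allowance of 1.5 kcal/mol; the order of the two holds, with the fluoro member the lower at B3LYP-D3(BJ)/def2-SVP as at ωB97M-V/def2-TZVP.

How often such an estimate holds was counted on some computed cases of the class; for further cases it may hold less often.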